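What happens to the barrier of this step when the same geometries are treated by two kinds of calculation, and what do I allow for on a next step of its kind?

Start from the drawing, `N/[N:9]=[CH:7]/[C@H:6](N)[OH:3]>>N[N:9]1[C@@H:7]([OH:3])[C@H:6]1N`: C6 carries an amino group, the hydroxyl oxygen O3 and a hydrogen, and its neighbour C7, with one hydrogen, is double-bonded to N9, which bears a second amino group. In this step a carbon-nitrogen bond forms, a carbon-oxygen bond forms, a carbon-oxygen bond breaks and a carbon-nitrogen double bond becomes a single bond; the steps of its class, steps that start from one molecule, taken from a public data set and computed anew, all share this pattern of bonds between the same elements. Of a structure only the changing bonds, and which of them have an atom in common, decide on membership; 9 non-hydrogen atoms is the largest member's size.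

The reactant is an open chain, with the amino nitrogen on N9 at one end and the stereocentre C6 at the other. Four bonds change among C6, C7, N9 and O3: C6-N9 forms, C7-O3 forms, C6-O3 breaks, and C7-N9 drops to a single bond. At the saddle point these reacting atoms make up a ring of four atoms. The product, `N[C@@H:6]1[C@H:7]([OH:3])[N:9]1N`, is new in its three-membered ring of C6, C7 and N9: the hydroxyl group now sits on C7 beside its hydrogen, which makes C7 a second stereocentre, C6 bears its amino group and a hydrogen, and N9 carries its amino group as a ring nitrogen.

Gas phase, electronic energies, barriers from the minimum at the reactant end of the path; the geometries come from B3LYP-D3(BJ)/def2-SVP. This step's barrier is 59.7 kcal/mol at M06-2X/def2-TZVP and 57.2 kcal/mol at ωB97M-V/def2-TZVP: it moves by -2.5 kcal/mol. The 74 steps of its class computed alike show -2.6 kcal/mol in the median for that change, eight of ten between -3.7 kcal/mol and -1.8 kcal/mol: this step lies inside that span. With the median of the class added, the barrier at M06-2X/def2-TZVP met the one at ωB97M-V/def2-TZVP within 1.1 kcal/mol in eight of ten or more of the counted steps; the same sum and allowance serve for a next step computed alike. With nothing added this step's barriers at M06-2X/def2-TZVP and at ωB97M-V/def2-TZVP lie 2.5 kcal/mol apart; the sum with the median, 57.1 kcal/mol, is 0.1 kcal/mol off, within the allowance. This step is itself among the 74 steps counted.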